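What barrier does the step `C[CH:3]=[N+:5]=[N-:1].C[C:2](C)=[CH:7]C1CC1>>C[C@@H:3]1[N:5]=[N:1][C@H:7](C2CC2)[C:2]1(C)C` have, and what does its transition state look like? The forecaster judged at once that the alkene was electron-rich and unactivated, so the orbital gap would not be small. As drawn, from left to right, this step is a 1,3-dipolar cycloaddition of a diazo compound to an alkene. Partner A is `C[CH:3]=[N+:5]=[N-:1]`, which bears N1, C3 and N5, and partner B is `C[C:2](C)=[CH:7]C1CC1`, which bears C2 and C7.

The structures show which atoms must meet. C3 bears one methyl group, C2 bears two methyl groups and C7 bears the cyclopropyl group. Two bonds form, C3-C2 and N1-C7, so the carbon end of partner A lands on the carbon with the two methyl groups and N1 lands on the carbon with the cyclopropyl group. C3-N5 drops to a single bond, and so does C2-C7. The product is a five-membered ring of C3, N5, N1, C7 and C2.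

The forecaster reasoned that the orbital coefficients would pair C3 with C7, the less substituted alkene carbon. The forecaster argued that C3 going onto C2 would run against that preference. It also expected repulsion between the two methyl groups on C2 and the methyl group on C3. The forecaster concluded that the barrier would be noticeably higher than for addition to an electron-poor alkene, and it settled on a single figure for the electronic energy. With the carbon end going onto C2, the forecaster expected C3-C2 to stay the longer of the two forming bonds, and it guessed a length for each. Both forming bonds would still be long against their final values and the reaction should give off energy, so the forecaster concluded that the transition state would be early.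

Now to the energies. Unless something else is named, an energy here is an electronic energy at ωB97M-V/def2-TZVP on geometries from B3LYP-D3(BJ)/def2-SVP in the gas phase and a barrier is counted from the separated molecules. For the height of the climb, the calculation gives a barrier that comes to 18.9 kcal/mol in electronic energy above the separated molecules at ωB97M-V/def2-TZVP//B3LYP-D3(BJ)/def2-SVP in the gas phase. The blind forecast of 19.0 kcal/mol for the barrier in electronic energy above the separated molecules at ωB97M-V/def2-TZVP//B3LYP-D3(BJ)/def2-SVP in the gas phase came out 0.1 kcal/mol too high, which counts as a hit. The step as a whole comes with a reaction energy that comes to -40.0 kcal/mol in electronic energy between the separate, relaxed molecules of the two sides at ωB97M-V/def2-TZVP//B3LYP-D3(BJ)/def2-SVP in the gas phase.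

Next come the two forming bonds. The optimised transition state has C3-C2 measuring 2.28 Å at the transition state. The forecast of 2.35 Å for C3-C2 came out 0.07 Å too long, which counts as a hit. At the nitrogen end the same structure has N1-C7 measuring 2.27 Å. The forecast of 2.20 Å for N1-C7 came out 0.07 Å too short, which counts as a hit. In the finished ring these bonds stand at C3-C2 measuring 1.55 Å at the product end of the path and N1-C7 measuring 1.49 Å.

What remains is the look of the transition state. The bond orders are of Wiberg's kind, in the IAO basis and the charges are IAO charges, at B3LYP-D3(BJ)/def2-SVP. Between the partners, partner A has given up 0.05 e of charge at the transition state and partner B has taken up 0.05 e of charge at the transition state. The bonds of the starting molecules stand at C3-N5 with a bond order of 1.27 at the transition state, C2-C7 with a bond order of 1.51 and N5-N1 with a bond order of 2.26. The new bonds show C3-C2 with a bond order of 0.33 and N1-C7 with a bond order of 0.30. Measured against the whole path, C3-C2 stands at 35% of its change in bond order, and N1-C7 stands at 31% of its change in bond order. On average the two forming bonds stand at 33% of their change in bond order. At the transition state, C3-C2 and N1-C7 are about equally far along. Along the path the bonds change in one stage. The blind forecast that the transition state would be early holds: this is an early transition state.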